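A forecaster seeing this step would go first to the ring, and would call its nitrogen-oxygen bond the weakest link. The step as drawn is `C[Si](C)(C)c1cc[c:5](-[c:6]2[n:2][o:1][c:3](=O)[o:4]2)cn1>>C[Si](C)(C)c1cc[c:5]([N:2]=[C:6]=[O:4])cn1.O=[C:3]=[O:1]`. As drawn, from left to right, this step is a loss of carbon dioxide from a dioxazolone to an isocyanate (the Lossen type). The five-membered ring of `C[Si](C)(C)c1cc[c:5](-[c:6]2[n:2][o:1][c:3](=O)[o:4]2)cn1` runs C6, N2, O1, C3, O4 and back to C6, with an exocyclic oxygen on C3. C6 is joined to C5 of a pyridine ring, and that ring also carries a trimethylsilyl group. As drawn, C5-N2 forms, and C5-C6, N2-O1 and C3-O4 break. The pyridine ring therefore passes from C6 to N2. O1, C3 and the exocyclic oxygen leave as `O=C=O`, and O4 stays on C6 in `C[Si](C)(C)c1ccc(N=C=O)cn1`.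

The forecaster reasoned that stretching N2-O1 would drive everything else. It reasoned that this stretch would release carbon dioxide through cleavage of C3-O4. The forecaster pictured N2 becoming electron-poor and pulling C5 across from C6. For the height of the barrier, the migrating ring should matter. The forecaster judged the ring nitrogen somewhat electron-withdrawing, so the aryl group should be a less willing migrator than an electron-rich arene. The silyl group should give a mild push, and neither effect should be large. The forecaster concluded that the barrier should belong to a thermal decomposition needing warm to hot conditions. For the geometry, the forecaster expected a strongly exothermic step to have a transition state resembling the reactant. It expected N2-O1 to be partly broken but not yet gone there. It expected C5-N2 to be only beginning to form, with C5 bridging C6 and N2 and C5-C6 still largely intact. The forecaster concluded that the geometry would be early along the path.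

The calculation now takes over, beginning with the overall energy of the step. For the energies, unless something else is named, an energy here is an enthalpy at B3LYP-D3(BJ)/def2-TZVP on geometries from B3LYP-D3(BJ)/def2-SVP in the gas phase, and a barrier is counted from the reactant at its lowest located minimum. The step comes out with a reaction energy in enthalpy between the separate, relaxed molecules of the two sides at B3LYP-D3(BJ)/def2-TZVP//B3LYP-D3(BJ)/def2-SVP in the gas phase that comes to -47.0 kcal/mol. Next is the climb to the saddle point. With the saddle point and the minima on both sides kept as optimised at B3LYP-D3(BJ)/def2-SVP, the barrier in enthalpy above the reactant at its lowest located minimum in the gas phase comes to 39.6 kcal/mol at B3LYP-D3(BJ)/def2-SVP, 44.4 kcal/mol at M06-2X/6-311+G(d,p), 50.1 kcal/mol at M06-2X/6-31G(d), 43.3 kcal/mol at ωB97X-D/def2-TZVP and 35.2 kcal/mol at B3LYP-D3(BJ)/def2-TZVP. The blind forecast of 33.0 kcal/mol for the barrier in enthalpy above the reactant at its lowest located minimum at B3LYP-D3(BJ)/def2-TZVP//B3LYP-D3(BJ)/def2-SVP in the gas phase lies 2.2 kcal/mol under the calculated value.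

That saddle point has a single imaginary frequency of 414i cm-1. Of the stretching of the four forming and breaking bonds in the imaginary mode, N2-O1 makes up 43%, and of the stretching of the four forming and breaking bonds in the imaginary mode, C3-O4 makes up 36%. Of the stretching of the four forming and breaking bonds in the imaginary mode, C5-N2 makes up 20%, and of the stretching of the four forming and breaking bonds in the imaginary mode, C5-C6 makes up 1%.

The lengths come next, bond by bond. For the nitrogen-oxygen bond, the path starts with N2-O1 measuring 1.40 Å at the reactant end of the path, and the transition state has N2-O1 measuring 1.93 Å at the transition state. The forecast of 1.85 Å for N2-O1 is 0.08 Å shorter than the calculated value and counts as a hit. For the new bond to the pyridine ring, the path ends with C5-N2 measuring 1.39 Å at the product end of the path, and the transition state has C5-N2 measuring 2.15 Å at the transition state. The forecast of 2.20 Å for C5-N2 is 0.05 Å longer than the calculated value and counts as a hit. The breaking ring bond at C3 starts with C3-O4 measuring 1.38 Å at the reactant end of the path, and the transition state has C3-O4 measuring 2.14 Å at the transition state. Between the two rings, the path starts with C5-C6 measuring 1.46 Å at the reactant end of the path, and the transition state has C5-C6 measuring 1.53 Å at the transition state.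

Lengths give one measure of change, and bond orders give another. The charges are IAO charges and the bond orders are of Wiberg's kind, in the IAO basis, at B3LYP-D3(BJ)/def2-SVP. Two ring bonds outside the list of breaking bonds also deserve a look, with a bond order of 1.50 for C6-O4 at the transition state and a bond order of 1.67 for O1-C3. Among the breaking bonds, the bond order of C5-C6 at the transition state, 0.85, is larger than that of N2-O1, 0.35, and the bond order of N2-O1 at the transition state, 0.35, is larger than that of C3-O4, 0.19.

How far has each bond come on its way to the product? C5-N2 has covered 14% of the way to its product bond order at the transition state, and C5-C6 has covered 21% of the way to its product bond order. N2-O1 has covered 65% of the way to its product bond order, and C3-O4 has covered 80% of the way to its product bond order. The four forming and breaking bonds have made 45% of their change in bond order on average, and the same structure has a synchronicity of 0.59 at the transition state.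

The place of this saddle point on the path as a whole is the final matter. The blind forecast that the transition state would be early does not hold: this is a central transition state. For steps of this kind the more reliable ωB97M-V/def2-TZVP puts the reaction energy about 7 kcal/mol higher than B3LYP-D3(BJ)/def2-TZVP does, which would make it about -40 kcal/mol in enthalpy for this step.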